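`C/[N+:6]([CH2-:4])=[CH:1]/C#N.C/[CH:3]=[CH:5]/[N+](=O)[O-]`

Notes to self on a pair of cycloadditions. Start with what the drawings show. The ylide `C/[N+:6]([CH2-:4])=[CH:1]/C#N` is the same in both reactions: C1 carries a cyano group, C4 is a bare methylene end, and N6 between them carries a methyl group. The alkene partner has a methyl group on C3 and the varied group on C5: nitro in `C/[CH:3]=[CH:5]/[N+](=O)[O-]`, cyano in `C/[CH:3]=[CH:5]/C#N`. The new bonds are C1-C3 and C4-C5, and the product is a five-membered ring, `C[C@H:3]1[C@@H:1](C#N)[N:6](C)[CH2:4][C@@H:5]1[N+](=O)[O-]` or `C[C@H:3]1[C@@H:1](C#N)[N:6](C)[CH2:4][C@@H:5]1C#N`. The changed group sits directly on an atom that gets a new bond, C5. Both transition states are endo.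

What would one say from the structures alone? The forecaster reasoned that electrons flow from the ylide into the alkene, so that a better acceptor alkene should bring the barrier down. It thought the nitro group to be the stronger acceptor of the two, and it expected this group to stabilise the negative charge that would develop on C5, though it mistakenly tied that charge to C4 beginning to bond to C5 rather than to C1 bonding to C3. The forecaster expected the nitro member to have the lower barrier, with a clear gap between the two.

Convention for the energies: barriers are counted from the separated molecules; unless something else is named they are given in electronic energy, in the gas phase, at ωB97M-V/def2-TZVP//B3LYP-D3(BJ)/def2-SVP. On the ordering, the blind forecast that the nitro member would have the lower barrier holds: the barrier in electronic energy above the separated molecules at ωB97M-V/def2-TZVP//B3LYP-D3(BJ)/def2-SVP in the gas phase for the nitro member, -4.4 kcal/mol, is lower than that for the cyano member, -1.4 kcal/mol. For the size of the difference, the blind forecast of 3.0 kcal/mol for the gap by which the nitro member would lie below the other, both barriers taken in electronic energy above the separated molecules at ωB97M-V/def2-TZVP//B3LYP-D3(BJ)/def2-SVP in the gas phase, came out exactly right, which counts as a hit. Going from one member to the other, the barrier in electronic energy above the separated molecules at ωB97M-V/def2-TZVP//B3LYP-D3(BJ)/def2-SVP in the gas phase of the cyano member lies 3.0 kcal/mol above that of the nitro member.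

Now the two transition states side by side. One definition to keep in mind: bond orders are Wiberg bond orders in the IAO basis and charges are IAO charges, at B3LYP-D3(BJ)/def2-SVP. As to position on the path, the transition state is early in both members. The group stands on C5. The bond to ask about next is C4-C5: the share of its change in bond order that C4-C5 has made at the transition state of the cyano member, 28%, is larger than that at the transition state of the nitro member, 22%. For the atom itself the calculation finds that the charge on C5 at the transition state of the nitro member, -0.16 e, is more positive than that at the transition state of the cyano member, -0.24 e. For the rest of the reacting atoms, the two members are about the same in the share of its change in bond order that C1-C3 has made, the charge on C1, the charge on C4 and the charge on C3, all at the transition state.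

Where does the step end? In the computed products, the reaction energy in electronic energy between the separate, relaxed molecules of the two sides at ωB97M-V/def2-TZVP//B3LYP-D3(BJ)/def2-SVP in the gas phase for the cyano member, -61.6 kcal/mol, is higher than that for the nitro member, -64.2 kcal/mol.

A look at the level of the geometries themselves, for my own comparison with the numbers further up: the barrier in electronic energy above the separated molecules at B3LYP-D3(BJ)/def2-SVP in the gas phase for the nitro member, -8.1 kcal/mol, is lower than that for the cyano member, -4.2 kcal/mol.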